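The forecaster thought at once of a shift of one carbon from a carbon neighbour to a nitrogen neighbour. The starting material is `[H]/N=[C:9](C(C)=CN)\[C:5](=[N:8]\[H])[NH2:2]`, and the step written out in full is `[H]/N=[C:9](C(C)=CN)\[C:5](=[N:8]\[H])[NH2:2]>>[H]/N=[C:9](/C(C)=C\N)[NH:8][C-:5]=[NH2+:2]`. As drawn, C9 carries an imine nitrogen and the branch with the methyl group and the enamine end. C5 is bonded to C9, to the imine nitrogen N8 and to the amino nitrogen N2. In the product `[H]/N=[C:9](/C(C)=C\N)[NH:8][C-:5]=[NH2+:2]` the carbon C9 is attached to N8. C5 keeps only its two nitrogen neighbours and is drawn with a negative formal charge, next to a positive one on N2. So C9-C5 breaks and C9-N8 forms, and C9, C5 and N8 make up a three-membered ring at the transition state, with N2 outside it.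

The forecaster pictured C9 crossing over the bond between C5 and N8 in a bridged arrangement. It reasoned that a carbon left with only two nitrogen neighbours would lie high in energy compared with the starting amidine, so that the step should cost a lot of energy overall. The forecaster inferred that the transition state should therefore come late and look like the product. The bond from C9 to N8 was expected to be largely made by then, and the bond from C9 to C5 was expected to be well stretched. The forecaster judged that the groups on C9 would do nothing much to ease the migration. In the forecaster's view the amino group on C5 would help the product side only. The barrier was accordingly expected to be very high.

Now to the optimised saddle point, starting with the bond that is being made. The geometry there has C9-N8 at 1.66 Å at the transition state, which can be set beside C9-N8 at 1.43 Å at the product end of the path. On this distance, the blind forecast of 1.58 Å for C9-N8 at the transition state is 0.08 Å shorter than the calculated value and counts as a hit.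

The bond that is being given up comes next. The calculation starts it off with C9-C5 at 1.52 Å at the reactant end of the path and finds C9-C5 at 1.66 Å at the transition state. The forecast of 1.95 Å for C9-C5 is 0.29 Å longer than the calculated value.

Lengths alone do not tell how much bonding is left, and for that the bond orders are the thing to look at. A word on terms: by bond order is meant the Wiberg bond order in the IAO basis, by charge the IAO charge, at B3LYP-D3(BJ)/def2-SVP. The three-membered ring at the saddle point shows a bond order of 0.60 for C9-N8 at the transition state and a bond order of 0.64 for C9-C5. Put as progress, C9-N8 stands at 57% of its change in bond order, while C9-C5 stands at 33% of its change in bond order. The two bonds from C5 to its nitrogen neighbours also take part, with a bond order of 1.43 for C5-N8 and a bond order of 1.34 for C5-N2. For the pair of bonds at C9, on average the two forming and breaking bonds stand at 45% of their change in bond order. Where the saddle point sits on the way from one end to the other is then settled: the blind forecast that the transition state would be late does not hold: the transition state is central.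

What remains is the cost in energy. The convention for everything that comes now: the level is ωB97M-V/def2-TZVP//B3LYP-D3(BJ)/def2-SVP in the gas phase and the energies are given in electronic energy, unless something else is named; a barrier is counted from the minimum at the reactant end of the path. For the step as a whole the calculation finds a reaction energy in electronic energy between the minima at the two ends of the path at ωB97M-V/def2-TZVP//B3LYP-D3(BJ)/def2-SVP in the gas phase that comes to 23.0 kcal/mol. Two other functionals were tried on the same geometries, and they give a 63.2 kcal/mol barrier in electronic energy above the minimum at the reactant end of the path at B3LYP-D3(BJ)/def2-SVP in the gas phase and a 61.5 kcal/mol barrier in electronic energy above the minimum at the reactant end of the path at M06-2X/def2-TZVP//B3LYP-D3(BJ)/def2-SVP in the gas phase. The value to be judged is a 62.6 kcal/mol barrier in electronic energy above the minimum at the reactant end of the path at ωB97M-V/def2-TZVP//B3LYP-D3(BJ)/def2-SVP in the gas phase. As to the height of the climb, the blind forecast of 58.0 kcal/mol for the barrier in electronic energy above the minimum at the reactant end of the path at ωB97M-V/def2-TZVP//B3LYP-D3(BJ)/def2-SVP in the gas phase lies 4.6 kcal/mol under the calculated value.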